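`CC/[CH:4]=[CH:5]/[CH:3]=[CH2:9].N#C[C:6]#[CH:8]>>CC[C@@H:4]1[CH:5]=[CH:3][CH2:9][CH:8]=[C:6]1C#N`

`COC/[CH:4]=[CH:5]/[CH:3]=[CH2:9].N#C[C:6]#[CH:8]>>COC[C@H:4]1[CH:5]=[CH:3][CH2:9][CH:8]=[C:6]1C#N`

Each of the two reactions drawn here, read from left to right, is a Diels-Alder reaction with an alkyne as the dienophile.

The single change between the two structures lies on C4, one terminus of the diene: the ethyl member carries an ethyl group there, and the methoxymethyl member carries a methoxymethyl group, in which an oxygen atom links the methylene attached to C4 to a terminal methyl group. Each diene is an open chain with double bonds at C9-C3 and C5-C4, joined through C3-C5, and C9 is an unsubstituted methylene end. The partner in both members is one terminal alkyne, with a hydrogen on C8 and a cyano group on C6. In both members two bonds form, C9-C8 and C4-C6, and no bond breaks as drawn. C9-C3 and C5-C4 drop to single bonds, C3-C5 rises to a double bond, and the C8-C6 triple bond becomes a double bond. The changed group thus stands directly on an atom of a new bond, and the cyano group stands on the other atom of that bond. Each product is a six-membered carbocycle with double bonds at C3-C5 and C8-C6, a methylene at C9, and the changed group on C4, next to the cyano-bearing C6.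

Both levels use one set of geometries, optimised at B3LYP-D3(BJ)/def2-SVP; which barrier is the lower is said only for gaps over 1.0 kcal/mol; every barrier below is an electronic energy in the gas phase; a barrier means, for both members, the height above the separated molecules. The ethyl member comes to a barrier of 17.6 kcal/mol at M06-2X/def2-TZVP, the methoxymethyl member to one of 16.1 kcal/mol: the two lie 1.5 kcal/mol apart, and the methoxymethyl member has the lower barrier. The barriers at ωB97M-V/def2-TZVP are 18.4 kcal/mol for the ethyl member and 17.5 kcal/mol for the methoxymethyl member: the two lie 0.9 kcal/mol apart, too close to call. The change from M06-2X/def2-TZVP to ωB97M-V/def2-TZVP moves the ethyl member's barrier by +0.8 kcal/mol and the methoxymethyl member's by +1.4 kcal/mol; the methoxymethyl member's barrier less the ethyl member's makes a gap of -1.5 kcal/mol before the change and of -0.9 kcal/mol after, a move of 0.6 kcal/mol. With 248 pairs of 278 reactions of this class counted, the median size of a barrier's move is 0.4 kcal/mol, that of a gap's move 0.2 kcal/mol; 0.4 kcal/mol or less is the move of eight gaps in ten; of the 150 pairs whose gap is called at M06-2X/def2-TZVP, the order at ωB97M-V/def2-TZVP is the same in 142, the reverse in none and too close to call in 8; the class's count takes in this pair too. As for a further pair of this class, what the gap is at M06-2X/def2-TZVP serves as the estimate at ωB97M-V/def2-TZVP, and eight of ten stay within 0.4 kcal/mol of that; a single barrier is another matter: its median move, 0.4 kcal/mol, is at least twice the gap's, 0.2 kcal/mol; these numbers are on the change of level alone, not on how true either level is. The gap of this pair moves by 0.6 kcal/mol, which lies beyond the 0.4 kcal/mol that covers eight cases of ten; the order of the two is called at M06-2X/def2-TZVP and too close to call at ωB97M-V/def2-TZVP.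

How often such an estimate holds was counted on some computed cases of the class; for further cases it may hold less often.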